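Student: How high is the barrier for closing `[CH2-]/C=C\[NH+]=N\N` to `NN1CC=CN1`, and what does the transition state look like?

Tutor: Let us begin where a forecaster began who saw only the drawn structures. The forecaster thought of a chain of five atoms closing on itself, with a negative formal charge at one end and a positive formal charge further along. The forecaster reasoned that ring closure would cancel these charges and leave a neutral ring. It reasoned that the step should therefore release a great deal of energy. The forecaster argued that a carbanion end and a positively charged nitrogen unit could begin to bond while the two ends were still apart. The only cost was expected to be the turning of the chain and of its end orbitals into position, and the forecaster judged that this would be cheap for a charged chain. From all this one would expect a small barrier, a long distance between the two closing atoms at the saddle point, and an early transition state.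

Now read the structures yourself. In `N/[N:7]=[NH+:6]/[CH:5]=[CH:2]\[CH2-:4]` the methylene carbon C4 carries the negative formal charge and N6 the positive one. N7 bears the amino group. In `N[N:7]1[CH2:4][CH:2]=[CH:5][NH:6]1` the bond C4-N7 forms, and the drawn product is a ring of five atoms without formal charges. At the transition state the reacting atoms C4, C2, C5, N6 and N7 make up a ring of five as well.

What does the calculation say about the course of the path? Here the path runs in one stage. The next question is how close the two ends have come at the top. The optimised saddle point has a C4-N7 distance of 2.15 Å at the transition state, and the closed ring shows a C4-N7 distance of 1.49 Å at the product end of the path. On that separation, the blind forecast of 2.30 Å for C4-N7 at the transition state is 0.15 Å longer than the calculated value and counts as a hit.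

Before we ask how much bonding there is, a word on terms: by bond order is meant the Wiberg bond order in the IAO basis, by charge the IAO charge, at B3LYP-D3(BJ)/def2-SVP. The saddle point shows C4-N7 with a bond order of 0.51 at the transition state, and within the chain C4-C2 with a bond order of 1.36 and C5-C2 with a bond order of 1.52. The link between the two nitrogen atoms appears as N7-N6 with a bond order of 1.16. C4-N7 has covered 43% of the way to its product bond order. The blind forecast that the transition state would be early does not hold: this is a central transition state.

That leaves the energies, and they need a convention: barriers are counted from the minimum at the reactant end of the path; unless something else is named they are given in electronic energy, in the gas phase, at ωB97M-V/def2-TZVP//B3LYP-D3(BJ)/def2-SVP. The calculation finds a reaction energy in electronic energy between the minima at the two ends of the path at ωB97M-V/def2-TZVP//B3LYP-D3(BJ)/def2-SVP in the gas phase that comes to -18.0 kcal/mol. For the climb itself there are two other functionals to look at, namely a barrier of 19.9 kcal/mol in electronic energy above the minimum at the reactant end of the path at B3LYP-D3(BJ)/def2-SVP in the gas phase and a barrier of 20.7 kcal/mol in electronic energy above the minimum at the reactant end of the path at M06-2X/def2-TZVP//B3LYP-D3(BJ)/def2-SVP in the gas phase. The reference value is a barrier of 19.7 kcal/mol in electronic energy above the minimum at the reactant end of the path at ωB97M-V/def2-TZVP//B3LYP-D3(BJ)/def2-SVP in the gas phase. As to the height of the climb, the blind forecast of 7.0 kcal/mol for the barrier in electronic energy above the minimum at the reactant end of the path at ωB97M-V/def2-TZVP//B3LYP-D3(BJ)/def2-SVP in the gas phase lies 12.7 kcal/mol under the calculated value.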